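The two reactants are `[CH2:5]=[CH:9][CH:8]=[CH2:2]`, a butadiene whose terminal methylene carbons are C5 and C2, and `CC(C)[CH:3]=[O:6]`, an aldehyde in which the carbonyl carbon C3 bears an isopropyl group and a hydrogen. Neither diene terminus carries a substituent; the only branching next to the reacting atoms is the isopropyl group on C3. The product `CC(C)[C@H:3]1[CH2:5][CH:9]=[CH:8][CH2:2][O:6]1` is a six-membered ring containing the oxygen O6. Reading the drawn structures against each other, C5-C3 forms and C2-O6 forms. C5-C9 drops to a single bond, C8-C2 drops to a single bond, and C3-O6 drops to a single bond. C9-C8 rises to a double bond. At the saddle point the reacting atoms form a ring of six atoms, and the arrangement located is the exo one.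

The saddle point and the minima on both sides were optimised at B3LYP-D3(BJ)/def2-SVP in the gas phase; all other levels discussed below are single points on those structures. Two questions remain open for this case. How high is the barrier at the level of the geometry, and what does each of the other levels give for it? What is the reaction energy at each of them?

As a convention for what comes next, energies are given in electronic energy at B3LYP-D3(BJ)/def2-SVP in the gas phase, unless something else is named, and a barrier is counted from the separated molecules. For the barriers, with the saddle point and the minima on both sides kept as optimised at B3LYP-D3(BJ)/def2-SVP, the barrier in electronic energy above the separated molecules in the gas phase comes to 22.8 kcal/mol at B3LYP-D3(BJ)/def2-SVP, 20.9 kcal/mol at PBE0-D3(BJ)/def2-SVP, 23.2 kcal/mol at PBE0-D3(BJ)/def2-TZVP, 28.0 kcal/mol at ωB97X-D/6-311+G(d,p), 26.1 kcal/mol at ωB97X-D/def2-SVP and 29.1 kcal/mol at ωB97X-D/def2-TZVP.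

The reaction energies are taken in the same order of levels. The optimisation level yields a -25.9 kcal/mol reaction energy in electronic energy between the separate, relaxed molecules of the two sides at B3LYP-D3(BJ)/def2-SVP in the gas phase. The two single points that come next give a -34.5 kcal/mol reaction energy in electronic energy between the separate, relaxed molecules of the two sides at PBE0-D3(BJ)/def2-SVP//B3LYP-D3(BJ)/def2-SVP in the gas phase and a -29.5 kcal/mol reaction energy in electronic energy between the separate, relaxed molecules of the two sides at PBE0-D3(BJ)/def2-TZVP//B3LYP-D3(BJ)/def2-SVP in the gas phase. The computed value is then a -26.1 kcal/mol reaction energy in electronic energy between the separate, relaxed molecules of the two sides at ωB97X-D/6-311+G(d,p)//B3LYP-D3(BJ)/def2-SVP in the gas phase. The remaining two entries are a -31.5 kcal/mol reaction energy in electronic energy between the separate, relaxed molecules of the two sides at ωB97X-D/def2-SVP//B3LYP-D3(BJ)/def2-SVP in the gas phase and a -25.5 kcal/mol reaction energy in electronic energy between the separate, relaxed molecules of the two sides at ωB97X-D/def2-TZVP//B3LYP-D3(BJ)/def2-SVP in the gas phase.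

What is shown beyond these values is the shift of each barrier against the level of the geometry, for this one saddle point only. In electronic energy in the gas phase, the change from B3LYP-D3(BJ)/def2-SVP to PBE0-D3(BJ)/def2-SVP//B3LYP-D3(BJ)/def2-SVP lowers the barrier, counted from the separated molecules, by 1.9 kcal/mol. In electronic energy in the gas phase, the change from B3LYP-D3(BJ)/def2-SVP to PBE0-D3(BJ)/def2-TZVP//B3LYP-D3(BJ)/def2-SVP moves the barrier, counted from the separated molecules, by 0.4 kcal/mol, which counts as about the same. In electronic energy in the gas phase, the change from B3LYP-D3(BJ)/def2-SVP to ωB97X-D/6-311+G(d,p)//B3LYP-D3(BJ)/def2-SVP raises the barrier, counted from the separated molecules, by 5.2 kcal/mol. In electronic energy in the gas phase, the change from B3LYP-D3(BJ)/def2-SVP to ωB97X-D/def2-SVP//B3LYP-D3(BJ)/def2-SVP raises the barrier, counted from the separated molecules, by 3.4 kcal/mol. In electronic energy in the gas phase, the change from B3LYP-D3(BJ)/def2-SVP to ωB97X-D/def2-TZVP//B3LYP-D3(BJ)/def2-SVP raises the barrier, counted from the separated molecules, by 6.3 kcal/mol.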